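`C/[N+:9]([CH2-:4])=[CH:1]/C#N.CC(C)(C)[CH:3]=[CH2:6]`

Two new bonds have to be made: C1-C3 forms and C4-C6 forms. No bond is marked as breaking outright. The partners are `C/[N+:9]([CH2-:4])=[CH:1]/C#N` and `CC(C)(C)[CH:3]=[CH2:6]`, and the ring compound that comes out of them is `CC(C)(C)[C@H:3]1[C@@H:1](C#N)[N:9](C)[CH2:4][CH2:6]1`.

What can be read from the drawn structures? In the first molecule C1 and C4 both sit on N9, which bears a methyl group and a formal positive charge. C4 is a methylene end with a formal negative charge, and C1 carries the cyano group. In the second molecule C3 bears the tert-butyl group and C6 is the methylene end of the double bond. C1 joins C3 and C4 joins C6, so a five-membered ring closes in the product, made up of C1, C3, C6, C4 and N9. The cyano group and the tert-butyl group end up on neighbouring ring carbons.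

What happens to the bonds already there? C3-C6 drops to a single bond, and so does C1-N9. N9 is neutral in the product and C4 has lost its formal charge.

Which shape does the saddle point take? The optimised transition state is the exo one. Its structure, and those of the minima on both sides, come from B3LYP-D3(BJ)/def2-SVP in the gas phase; the remaining levels are single points on those structures.

How high is the barrier, and what number does each level attach to it? A convention is needed here: unless something else is named, an energy here is an electronic energy at B3LYP-D3(BJ)/def2-SVP in the gas phase, and a barrier is counted from the separated molecules. The geometry's own level yields a barrier in electronic energy above the separated molecules at B3LYP-D3(BJ)/def2-SVP in the gas phase that comes to 1.9 kcal/mol.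

What do the single points give for the same saddle point? Staying with the same basis set, the calculation finds a barrier in electronic energy above the separated molecules at PBE0-D3(BJ)/def2-SVP//B3LYP-D3(BJ)/def2-SVP in the gas phase that comes to 1.0 kcal/mol. Next comes a barrier in electronic energy above the separated molecules at M06-2X/def2-TZVP//B3LYP-D3(BJ)/def2-SVP in the gas phase that comes to 6.2 kcal/mol. The fourth level returns a barrier in electronic energy above the separated molecules at ωB97X-D/def2-TZVP//B3LYP-D3(BJ)/def2-SVP in the gas phase that comes to 6.8 kcal/mol.

How much energy separates the two sides of the step? Ring closure comes with a reaction energy in electronic energy between the separate, relaxed molecules of the two sides at B3LYP-D3(BJ)/def2-SVP in the gas phase that comes to -56.4 kcal/mol. The second level has a reaction energy in electronic energy between the separate, relaxed molecules of the two sides at PBE0-D3(BJ)/def2-SVP//B3LYP-D3(BJ)/def2-SVP in the gas phase that comes to -66.4 kcal/mol. The third has a reaction energy in electronic energy between the separate, relaxed molecules of the two sides at M06-2X/def2-TZVP//B3LYP-D3(BJ)/def2-SVP in the gas phase that comes to -58.2 kcal/mol, and the fourth a reaction energy in electronic energy between the separate, relaxed molecules of the two sides at ωB97X-D/def2-TZVP//B3LYP-D3(BJ)/def2-SVP in the gas phase that comes to -60.6 kcal/mol.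

How does each barrier stand against that of the geometry's own level? In electronic energy in the gas phase, the change from B3LYP-D3(BJ)/def2-SVP to PBE0-D3(BJ)/def2-SVP//B3LYP-D3(BJ)/def2-SVP moves the barrier, counted from the separated molecules, by 0.9 kcal/mol, which counts as about the same. In electronic energy in the gas phase, the change from B3LYP-D3(BJ)/def2-SVP to M06-2X/def2-TZVP//B3LYP-D3(BJ)/def2-SVP raises the barrier, counted from the separated molecules, by 4.3 kcal/mol. In electronic energy in the gas phase, the change from B3LYP-D3(BJ)/def2-SVP to ωB97X-D/def2-TZVP//B3LYP-D3(BJ)/def2-SVP raises the barrier, counted from the separated molecules, by 4.9 kcal/mol.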